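Seeing `Fc1c(F)c(F)c(-c2cc[n:8]cc2)c(F)c1F.C[C:3](=[O:7])[O:5][OH:4]>>Fc1c(F)c(F)c(-c2cc[n+:8]([O-:4])cc2)c(F)c1F.C[C:3]([OH:7])=[O:5]`, the forecaster pictured the lone pair of N8 attacking O4 while O4-O5 would break in the same motion. The step drawn here, read from left to right, is an oxidation of a pyridine at nitrogen to its N-oxide by a peracid. Partner A is `Fc1c(F)c(F)c(-c2cc[n:8]cc2)c(F)c1F`, which bears N8, and partner B is `C[C:3](=[O:7])[O:5][OH:4]`, which bears C3, O4, O5, O7 and H4.

What can be read off the drawing before anything is reckoned? N8 is the ring nitrogen of the pyridine, and the ring carbon across from it carries a second ring with five fluorines on it. In the peracid, O4 carries H4 and is joined to O5. O5 is joined to C3, and C3 bears a methyl group and the carbonyl oxygen O7. On the right of the arrow, N8 is joined to O4 and the former H4 sits on O7. Two bonds form, N8-O4 and H4-O7, and two break, O4-H4 and O4-O5. C3-O7 drops to a single bond and O5-C3 rises to a double bond.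

What should the ring with the fluorines do? The forecaster reasoned that it would withdraw charge from the pyridine ring and leave the lone pair of N8 less available. The barrier should then sit somewhat above that of a plain pyridine. The forecaster guessed a figure for that barrier, counted from the complex of the two partners.

What should the transition state look like? The forecaster expected the heavy-atom changes to lead and the proton to lag. O4-O5 should be stretched but unbroken, and H4 should still sit closer to O4 than to O7. The forecaster reasoned that a weakened nucleophile would demand more bond formation before the crossing, and that the proton would still be on its way. It concluded that the transition state would be central.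

Now the calculation, one question at a time. Is there one climb or several? The path has a single stage. How high is that climb? Energies are given in electronic energy at M06-2X/def2-TZVP//B3LYP-D3(BJ)/def2-SVP in the gas phase and a barrier is counted from the complex of the two partners, unless something else is named. One figure to set down is a 13.5 kcal/mol barrier at B3LYP-D3(BJ)/def2-SVP in the gas phase, in electronic energy, above the separated molecules. The figure to hold on to is a 35.8 kcal/mol barrier at M06-2X/def2-TZVP//B3LYP-D3(BJ)/def2-SVP in the gas phase, in electronic energy, above the complex of the two partners. The blind forecast of 19.0 kcal/mol for the barrier in electronic energy above the complex of the two partners at M06-2X/def2-TZVP//B3LYP-D3(BJ)/def2-SVP in the gas phase was 16.8 kcal/mol too low.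

What does each partner pay to reach that point? The electronic distortion energy of partner A at B3LYP-D3(BJ)/def2-SVP in the gas phase, 1.3 kcal/mol, is smaller than that of partner B, 33.1 kcal/mol. Between the two stands an electronic interaction energy of -21.0 kcal/mol between the two distorted partners at the transition state at B3LYP-D3(BJ)/def2-SVP in the gas phase. The step as a whole comes to a -28.6 kcal/mol reaction energy at M06-2X/def2-TZVP//B3LYP-D3(BJ)/def2-SVP in the gas phase, in electronic energy, between the minima at the two ends of the path.

The geometry has to be checked bond by bond. How far has O4-O5 stretched? The calculation sets O4-O5 measuring 1.43 Å at the reactant end of the path beside O4-O5 measuring 1.90 Å at the transition state. The forecast of 1.85 Å for O4-O5 was 0.05 Å too short, which counts as a hit.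

How far does H4 stand from O7? The optimised structures have H4-O7 measuring 1.01 Å at the product end of the path and H4-O7 measuring 1.57 Å at the transition state. The forecast of 1.55 Å for H4-O7 was 0.02 Å too short, which counts as a hit.

What of the bond to nitrogen and the bond that H4 still keeps? For the nitrogen the path shows N8-O4 measuring 1.28 Å at the product end of the path and N8-O4 measuring 1.80 Å at the transition state. For the proton's old bond it shows O4-H4 measuring 1.01 Å at the reactant end of the path and O4-H4 measuring 1.02 Å at the transition state.

Lengths alone leave open how much electron density has moved and how far each bond has come. The charges are IAO charges and the bond orders are of Wiberg's kind, in the IAO basis, at B3LYP-D3(BJ)/def2-SVP. Where has the charge gone? Partner A has given up 0.44 e of charge at the transition state, and partner B has taken up 0.44 e of charge at the transition state. The nitrogen shows N8 with a charge of -0.24 e at the reactant end of the path and N8 with a charge of -0.03 e at the transition state. On the peracid, the calculation places O5 with a charge of -0.18 e at the reactant end of the path next to O5 with a charge of -0.39 e at the transition state.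

And the bonds themselves? Around O4 the calculation has a bond order of 0.50 for N8-O4, a bond order of 0.68 for O4-H4 and a bond order of 0.44 for O4-O5. For the proton's new bond it has a bond order of 0.18 for H4-O7. Each of these needs its two ends of the path for scale. N8-O4 stands at 38% of its change in bond order, and O4-O5 stands at 54% of its change in bond order. O4-H4 stands at 4% of its change in bond order, and H4-O7 stands at 26% of its change in bond order. On average the four forming and breaking bonds stand at 30% of their change in bond order. The four bonds together come with a synchronicity of 0.66 at the transition state. The blind forecast that the transition state would be central does not hold: the transition state is early.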